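Start with what you can read off the drawing, the groups on and next to the reacting atoms: `CC(=O)c1ccc([Se@:9]([CH2:1][CH3:4])=[O:6])cc1>>[CH2:4]=[CH2:1].CC(=O)c1ccc([Se:9][OH:6])cc1`. As drawn, from left to right, this step is a selenoxide syn elimination. What sits on the reacting atoms? Se9 carries three groups: O6 on a double bond, an ethyl chain that begins at C1, and a benzene ring with an acetyl group para to selenium. C1 is the methylene carbon of that chain, and C4 beyond it is the methyl carbon, with H4 as one of its hydrogens. Which bonds change? H4 passes from C4 to O6: the H4-C4 bond breaks and the H4-O6 bond forms. The C1-Se9 bond breaks too. What becomes of C4-C1? It rises to a double bond, and the two carbons leave as ethene, `[CH2:4]=[CH2:1]`. And what is left at selenium? Se9-O6 drops to a single bond, and the other product is the selenenic acid `CC(=O)c1ccc([Se:9][OH:6])cc1`, with the former H4 now on O6. Se9 is drawn as a stereocentre in the selenoxide, and in this product it is none. No structure was relaxed in a solvent model: each such model acts on the gas-phase geometries as they are; a barrier is counted from the reactant at its lowest located minimum; one level serves throughout, B3LYP-D3(BJ)/def2-SVP, and the energies are electronic. This step's barrier is 21.2 kcal/mol in a conductor-like polarizable continuum model of acetonitrile and 21.1 kcal/mol in the SMD (solvation model based on density) continuum model of acetonitrile; that makes a shift of -0.1 kcal/mol. In the class as counted, 148 steps, this change of model moves the barrier by -0.4 kcal/mol in the median; -0.7 kcal/mol to -0.1 kcal/mol covers eight of ten steps; this step belongs to those counted and lies at the upper edge of that span. As for a further step of this class, the barrier in the SMD model of acetonitrile is estimated as the one in the conductor-like model of acetonitrile less 0.4 kcal/mol, in most cases within 0.3 kcal/mol, the span's greatest distance from the median; such a margin leaves each model's own error aside; more than half of the median shift is margin here (0.3 kcal/mol of 0.4 kcal/mol): the direction carries to a further step, the size much less so. Taking this step as the case, 21.2 kcal/mol less 0.4 kcal/mol is 20.8 kcal/mol, beside 21.1 kcal/mol computed in the SMD model of acetonitrile; the two lie 0.3 kcal/mol apart, inside the margin; with nothing taken off the gap would be 0.1 kcal/mol: on this step the rule does worse than leaving the barrier as it is.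

How often such an estimate holds was counted on some computed cases of the class; for further cases it may hold less often.

On the same geometries the more reliable ωB97M-V/def2-TZVP puts this step's gas-phase barrier 7.8 kcal/mol higher than B3LYP-D3(BJ)/def2-SVP does.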